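`COC(=O)O[C:7]1=[C:10](Cl)[C:3](=[O:5])[C:9](=[O:6])[O:2]1>>COC(=O)O[C:7]([C:10](Cl)=[C:3]=[O:5])=[O:2].[C-:9]#[O+:6]`

`Fc1ccc([C:7]2=[C:10](Cl)[C:3](=[O:5])[C:9](=[O:6])[O:2]2)cc1>>[O+:6]#[C-:9].Fc1ccc([C:7](=[O:2])[C:10](Cl)=[C:3]=[O:5])cc1`

Read from left to right, both reactions drawn here are of one class: each is a loss of carbon monoxide from a furan-2,3-dione to an alpha-oxoketene.

What stays the same in both reactions is the core. Each starting molecule carries a five-membered ring of four carbons and one oxygen, with a chlorine on one ring carbon. Going round the ring, O2 joins C7, C7 is double-bonded to C10, C10 bears the chlorine, C3 is a ketone carbon holding O5, C9 is a carbonyl carbon holding O6, and C9 closes back onto O2.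

In both the methoxycarbonyloxy member and the 4-fluorophenyl member, two bonds break: O2-C9 and C9-C3. No bond forms between atoms that were apart. C9 leaves the ring with O6 as carbon monoxide, and what remains is an open chain. C9-O6 rises to a triple bond, O2-C7 rises to a double bond, C10-C7 drops to a single bond, and C3-C10 rises to a double bond, so C3 ends up doubly bonded to both C10 and O5.

The one change is the group on C7. The methoxycarbonyloxy member has a methoxy group on a carbonyl carbon, joined to C7 through a further oxygen. The 4-fluorophenyl member has a benzene ring joined directly to C7, with fluorine on the opposite ring carbon. C7 is in neither breaking bond, but it is next to O2, which loses its bond to C9. The group stays on C7 in the product. The products are carbon monoxide and an alpha-oxoketene in which C7 is a carbonyl carbon bearing the group and joined to C10.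

At 1.0 kcal/mol or less a gap counts as too close to call; electronic energy and the gas phase apply to every barrier here; the zero of both barriers is the reactant at its lowest located minimum; both levels use one set of geometries, optimised at B3LYP-D3(BJ)/def2-SVP.

At B3LYP-D3(BJ)/def2-SVP the barrier is 21.2 kcal/mol for the methoxycarbonyloxy member and 35.4 kcal/mol for the 4-fluorophenyl member: the two lie 14.2 kcal/mol apart, and the methoxycarbonyloxy member has the lower barrier.

At B3LYP-D3(BJ)/def2-TZVP the calculation gives 18.3 kcal/mol for the methoxycarbonyloxy member and 31.7 kcal/mol for the 4-fluorophenyl member; the methoxycarbonyloxy member's is the lower by 13.4 kcal/mol.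

The change from B3LYP-D3(BJ)/def2-SVP to B3LYP-D3(BJ)/def2-TZVP moves the methoxycarbonyloxy member's barrier by -2.9 kcal/mol and the 4-fluorophenyl member's by -3.7 kcal/mol; with its sign, as the 4-fluorophenyl member's barrier less the methoxycarbonyloxy member's, the gap reads +14.2 kcal/mol and then +13.4 kcal/mol: a move of 0.8 kcal/mol.

Among 345 counted pairs that 238 reactions of the class form, the sizes of the moves have these medians: 3.4 kcal/mol for a barrier, 0.2 kcal/mol for a gap; for eight of ten gaps the move is 0.7 kcal/mol or less; 196 of the pairs have a gap that is called at B3LYP-D3(BJ)/def2-SVP: at B3LYP-D3(BJ)/def2-TZVP the order is kept in 179 of these, turned round in none and too close to call in 17; this pair is one of those counted.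

If a further pair of this class is in question, carry the gap over from B3LYP-D3(BJ)/def2-SVP to B3LYP-D3(BJ)/def2-TZVP unchanged and allow 0.7 kcal/mol, which covers eight cases of ten; the barriers themselves move at least twice as far: 3.4 kcal/mol in the median against 0.2 kcal/mol; these numbers are on the change of level alone, not on how true either level is.

With 0.8 kcal/mol, the move of this pair's gap lies beyond the allowance of 0.7 kcal/mol; the pair's order holds: the methoxycarbonyloxy member has the lower barrier at B3LYP-D3(BJ)/def2-SVP and at B3LYP-D3(BJ)/def2-TZVP.

How often such an estimate holds was counted on some computed cases of the class; for further cases it may hold less often.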